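`C[C:8]1(C)[CH:5]=[C:9](Oc2ccccc2)[CH:6]=[CH:2][S:7]1>>C[C:8](C)=[CH:5]/[C:9](Oc1ccccc1)=[CH:6]\[CH:2]=[S:7]`

`COC(OC)[C:9]1=[CH:5][C:8](C)(C)[S:7][CH:2]=[CH:6]1>>COC(OC)/[C:9]([CH:5]=[C:8](C)C)=[CH:6]/[CH:2]=[S:7]`

As drawn, from left to right, either reaction is a six-electron ring opening of a 2H-thiopyran, in which the bond from sulfur to the saturated ring carbon breaks, to an open-chain thiocarbonyl compound with a cis middle double bond.

The single change between the two structures is the group on C9: the phenoxy member carries a phenoxy group there, bound through its oxygen, and the dimethoxymethyl member carries a dimethoxymethyl group, bound through a carbon that bears two methoxy groups and one hydrogen. Each reactant is a six-membered ring of five carbons and one sulfur. In both members, S7 is bonded to C2 and to C8, which carries two methyl groups; the ring runs from C2 through C6 and C9 to C5 and closes at C8, with double bonds at C6-C2 and C5-C9. The one bond that breaks is S7-C8, and no new bond forms. In the same step, S7-C2, C8-C5 and C9-C6 each rise to a double bond, while C5-C9 and C6-C2 each drop to a single bond. C9 is at neither end of the breaking bond. It is bonded to C5, which is a neighbour of C8, and to C6, and both of these ring bonds at C9 change as drawn. The varied group therefore stands on an atom of the diene unit, two bonds from C8 and three from S7. Each product is an open chain with a thiocarbonyl group at C2 at one end and the two methyl groups on C8 at the other.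

The zero of both barriers is the reactant at its lowest located minimum; each structure is optimised at B3LYP-D3(BJ)/def2-SVP, and the harmonic frequencies are computed on it at the same level; all barriers here come from one level, B3LYP-D3(BJ)/def2-SVP, in the gas phase; gaps of 1.0 kcal/mol or less are left uncalled; 298.15 K and 1 atm, ideal gas, are the conditions of the free energies.

In electronic energy one finds a barrier of 19.0 kcal/mol for the phenoxy member and of 22.1 kcal/mol for the dimethoxymethyl member: the two lie 3.1 kcal/mol apart, and the phenoxy member has the lower barrier.

In free energy the barrier is 17.5 kcal/mol for the phenoxy member and 20.9 kcal/mol for the dimethoxymethyl member, a gap of 3.4 kcal/mol with the phenoxy member as the lower.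

The change from electronic energy to free energy moves the phenoxy member's barrier by -1.5 kcal/mol and the dimethoxymethyl member's by -1.2 kcal/mol; taken as the dimethoxymethyl member's barrier less the phenoxy member's, the gap is +3.1 kcal/mol in electronic energy and +3.4 kcal/mol in free energy, a move of 0.3 kcal/mol.

Taking the counted pairs of the class together, 263 pairs of 242 reactions, the median size of a barrier's move is 1.6 kcal/mol, that of a gap's move 0.2 kcal/mol; 0.7 kcal/mol or less is the move of eight gaps in ten; the order that is called in electronic energy, in 160 pairs, stands in free energy in 150, is turned round in none and is too close to call in 10; this pair is among those counted.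

As for a further pair of this class, carry the gap over from electronic energy to free energy unchanged and allow 0.7 kcal/mol, which covers eight cases of ten; the barriers themselves move at least twice as far: 1.6 kcal/mol in the median against 0.2 kcal/mol; what is counted is what the change of the kind of energy does to a pair's gap, not the error of the harmonic treatment.

Worked on this pair: a move of 0.3 kcal/mol, within the allowance of 0.7 kcal/mol; the phenoxy member has the lower barrier in electronic energy and in free energy alike: the order holds.

How often such an estimate holds was counted on some computed cases of the class; for further cases it may hold less often.

Outside that comparison, on the same geometries, the more reliable ωB97M-V/def2-TZVP gives electronic barriers of 27.3 kcal/mol for the phenoxy member and 30.4 kcal/mol for the dimethoxymethyl member.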